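`CC[N-:8]/[N+:1](C)=[N:6]/C.COC(=O)[CH:7]=[CH2:2]`

What does replacing the methoxycarbonyl group on C7 by a methoxy group do to the cycloaddition of an azimine dipole with a monosubstituted alkene?

In the alkene `COC(=O)[CH:7]=[CH2:2]`, C7 carries the methoxycarbonyl group, in `CO[CH:7]=[CH2:2]` it carries a methoxy group, and C2 is an unsubstituted methylene end in both. The dipole `CC[N-:8]/[N+:1](C)=[N:6]/C` has a negative formal charge on N8 and a positive one on N1. The reaction as drawn is `CC[N-:8]/[N+:1](C)=[N:6]/C.COC(=O)[CH:7]=[CH2:2]>>CC[N:8]1[N:1](C)[N:6](C)[CH2:2][C@@H:7]1C(=O)OC`. Two bonds form, N6-C2 and N8-C7, and a five-membered ring closes. The group that varies sits directly on C7, one end of a new bond.

The forecaster reasoned that the anionic nitrogen terminus would make the dipole strongly electron-rich. It reasoned that the barrier should fall as the alkene becomes a better acceptor. The forecaster expected the methoxy group to raise the empty orbital of the alkene, leaving neither partner a good acceptor. The ester group should lower that orbital and polarize the double bond. The forecaster thought that the bonding of N8 to the substituted carbon would suit the ester less well, and that this mismatch should cost part of its advantage without reversing it. The forecaster expected the methoxycarbonyl member to have the lower barrier, and it also guessed the size of the gap.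

For the calculation, the level is ωB97M-V/def2-TZVP//B3LYP-D3(BJ)/def2-SVP in the gas phase, the energies are given in electronic energy and a barrier is counted from the separated molecules, unless something else is named. The blind forecast that the methoxycarbonyl member would have the lower barrier holds: the barrier in electronic energy above the separated molecules at ωB97M-V/def2-TZVP//B3LYP-D3(BJ)/def2-SVP in the gas phase for the methoxy member, 19.9 kcal/mol, is higher than that for the methoxycarbonyl member, 10.4 kcal/mol. Now the size of the difference. The blind forecast of 5.0 kcal/mol for the gap by which the methoxycarbonyl member would lie below the other, both barriers taken in electronic energy above the separated molecules at ωB97M-V/def2-TZVP//B3LYP-D3(BJ)/def2-SVP in the gas phase, came out 4.5 kcal/mol too small. In the calculation, the barrier in electronic energy above the separated molecules at ωB97M-V/def2-TZVP//B3LYP-D3(BJ)/def2-SVP in the gas phase of the methoxy member lies 9.5 kcal/mol above that of the methoxycarbonyl member.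

Each transition state comes next, and here by bond order is meant the Wiberg bond order in the IAO basis, by charge the IAO charge, at B3LYP-D3(BJ)/def2-SVP. The transition state is central in both members. The varied group stands on C7. The bond to ask about next is N8-C7. The share of its change in bond order that N8-C7 has made at the transition state of the methoxycarbonyl member, 28%, is smaller than that at the transition state of the methoxy member, 38%. The other new bond, N6-C2, ends at the methylene carbon. For this bond, the share of its change in bond order that N6-C2 has made at the transition state of the methoxy member, 42%, is smaller than that at the transition state of the methoxycarbonyl member, 54%. Inside each member, at the transition state of the methoxycarbonyl member, N6-C2 is further along than N8-C7, and N6-C2 and N8-C7 are about equally far along at the transition state of the methoxy member.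

The two products are the rings `CCN1[C@@H](C(=O)OC)CN(C)N1C` and `CCN1[C@@H](OC)CN(C)N1C`. For their formation, the reaction energy in electronic energy between the separate, relaxed molecules of the two sides at ωB97M-V/def2-TZVP//B3LYP-D3(BJ)/def2-SVP in the gas phase for the methoxy member, -36.6 kcal/mol, is lower than that for the methoxycarbonyl member, -32.1 kcal/mol.

The charges on the reacting atoms begin at the carbon bearing the group. The charge on C7 at the transition state of the methoxy member, 0.06 e, is more positive than that at the transition state of the methoxycarbonyl member, -0.26 e. At the methylene end, the charge on C2 at the transition state of the methoxy member, -0.30 e, is more negative than that at the transition state of the methoxycarbonyl member, -0.20 e. On the nitrogen bonding to C2, the charge on N6 at the transition state of the methoxycarbonyl member, -0.22 e, and that at the transition state of the methoxy member, -0.23 e, are about the same. At the other terminus of the dipole, the charge on N8 at the transition state of the methoxycarbonyl member, -0.22 e, is more positive than that at the transition state of the methoxy member, -0.29 e.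

Does the charge on N8 at the transition state go along with the barrier here?

In this pair the lower barrier in electronic energy above the separated molecules at ωB97M-V/def2-TZVP//B3LYP-D3(BJ)/def2-SVP in the gas phase goes with the less negative charge on N8 at the transition state.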